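Start with the nitrone `COC(=O)C[N+:6](=[CH2:2])[O-:4]`. Its carbon end, C2, is a bare methylene with only hydrogens on it. Its other end is the oxygen O4. Between them stands N6, which carries a methylene group bearing the methyl ester. The partner is the terminal alkyne `FC(F)C[C:9]#[CH:5]`, where C5 carries a hydrogen and C9 carries the difluoroethyl chain.

These two molecules can join in two ways, and each way closes a ring of five atoms: N6, O4, C2 and the two alkyne carbons. The way named substituted carbon at carbon joins C9 to C2 and C5 to O4, so C2-C9 and O4-C5 form: `COC(=O)C[N+:6](=[CH2:2])[O-:4].FC(F)C[C:9]#[CH:5]>>COC(=O)C[N:6]1[CH2:2][C:9](CC(F)F)=[CH:5][O:4]1`. The way named substituted carbon at oxygen turns the alkyne round, so C2-C5 and O4-C9 form: `COC(=O)C[N+:6](=[CH2:2])[O-:4].FC(F)C[C:9]#[CH:5]>>COC(=O)C[N:6]1[CH2:2][CH:5]=[C:9](CC(F)F)[O:4]1`. In both products C2-N6 drops to a single bond, and the triple bond of the alkyne is left as a double bond in the ring. The ring carbon bearing the chain is bonded to C2 in one product and to O4 in the other.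

The forecaster argued that bonding C9 to C2 would push the chain close to the tighter of the two forming bonds. It reasoned that the alkyne's empty orbital would sit mainly on C5, and that C2 should therefore pair with C5 and O4 with C9, a mistaken inference, since such an orbital would pair C5 with the nitrone's nucleophilic end, which is the oxygen. The forecaster expected that the substituted carbon at oxygen path would have the lower barrier. The forecaster thought that the unsubstituted C2 and the weak electronic effect of the chain would temper the gap, and it guessed a figure for that gap.

Read every energy as electronic energy at ωB97M-V/def2-TZVP on geometries from B3LYP-D3(BJ)/def2-SVP in the gas phase unless the sentence names something else, and every barrier as measured from the separated molecules. The blind forecast that the substituted carbon at oxygen path would have the lower barrier holds: the barrier in electronic energy above the separated molecules at ωB97M-V/def2-TZVP//B3LYP-D3(BJ)/def2-SVP in the gas phase on the substituted carbon at carbon path, 10.9 kcal/mol, is higher than that on the substituted carbon at oxygen path, 8.0 kcal/mol. As for the size of the gap, the blind forecast of 2.0 kcal/mol for the gap by which the substituted carbon at oxygen path would lie below the other, both barriers taken in electronic energy above the separated molecules at ωB97M-V/def2-TZVP//B3LYP-D3(BJ)/def2-SVP in the gas phase, came out 0.9 kcal/mol too small, which counts as a hit.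

Now to the transition states, each with its reacting atoms in a ring of five. Bond orders are Wiberg bond orders in the IAO basis, at B3LYP-D3(BJ)/def2-SVP. The path that joins C2 to C9 shows lengths of 2.23 Å for C2-C9 and 2.11 Å for O4-C5 at the transition state of the substituted carbon at carbon path. By length, the forecaster's guess that C2-C9 would be the tighter of the two forming bonds does not hold. Of the two new bonds, C2-C9 has made 32% of its change in bond order, and O4-C5 has made 28% of its change in bond order. At the transition state of the substituted carbon at carbon path, C2-C9 and O4-C5 are about equally far along. The path that joins C2 to C5 shows lengths of 2.19 Å for C2-C5 and 2.17 Å for O4-C9 at the transition state of the substituted carbon at oxygen path. Of its two new bonds, C2-C5 has made 33% of its change in bond order, and O4-C9 has made 26% of its change in bond order. The transition state is early in both paths.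

Setting the two barriers side by side, the barrier in electronic energy above the separated molecules at ωB97M-V/def2-TZVP//B3LYP-D3(BJ)/def2-SVP in the gas phase of the substituted carbon at carbon path lies 2.9 kcal/mol above that of the substituted carbon at oxygen path. The substituted carbon at oxygen path is favoured over the substituted carbon at carbon path, of the paths computed. For the two ring products, the reaction energy in electronic energy between the separate, relaxed molecules of the two sides at ωB97M-V/def2-TZVP//B3LYP-D3(BJ)/def2-SVP in the gas phase on the substituted carbon at oxygen path, -55.7 kcal/mol, and that on the substituted carbon at carbon path, -54.7 kcal/mol, are about the same. The geometries come with barriers of their own: the barrier in electronic energy above the separated molecules at B3LYP-D3(BJ)/def2-SVP in the gas phase on the substituted carbon at oxygen path, 1.8 kcal/mol, is lower than that on the substituted carbon at carbon path, 3.6 kcal/mol.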